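Bonds to make and break in `CCC/[C:3]([C:5](C(F)(F)F)=[O:9])=[C:7](\C)[O:6][C:1](C)=O>>CCC/[C:3](=[C:5](\C(F)(F)F)[O:9][C:1](C)=O)[C:7](C)=[O:6]`: O9-C1 forms, O6-C1 breaks. As drawn, from left to right, this step is a 1,5-shift of an acyl group between the two oxygens of an enol ester of a 1,3-dicarbonyl compound.

Note to self, start with the reactant atom by atom. C3 carries a propyl group and is bonded to both C5 and C7, and the drawn double bond of the enol part is C3-C7. C7 carries a methyl group and O6. O6 links C7 to C1, and C1 is the carbon of an acetyl group: it bears a methyl group and its own doubly bonded oxygen, and neither of those two bonds is among the ones that change. C5 is a ketone carbon: it bears the trifluoromethyl group, is single bonded to C3 and double bonded to O9. The chain to keep in view runs O9, C5, C3, C7, O6, with an oxygen at each end, and C1 is attached at the O6 end. Reactant and product are isomers, no second molecule takes part, and neither side has a formal charge.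

Beyond the two bonds at C1, four bond orders along the chain change in the same step: O9-C5 drops to a single bond, C3-C5 rises to a double bond, C3-C7 drops to a single bond, and C7-O6 rises to a double bond. New in the product, `CCC/[C:3]([C:7](C)=[O:6])=[C:5](/[O:9][C:1](C)=O)C(F)(F)F`, is the acetyl group on O9, which leaves C5 as the enol carbon bearing the trifluoromethyl group, and C7 as a ketone carbon bearing the methyl group.

Electronic energies in the gas phase, barriers from the reactant at its lowest located minimum; both levels on geometries from B3LYP-D3(BJ)/def2-SVP. 13.3 kcal/mol at B3LYP-D3(BJ)/def2-SVP, 15.7 kcal/mol at ωB97M-V/def2-TZVP: this step's barrier moves by +2.4 kcal/mol between the two. The 160 steps of its class computed alike show +1.8 kcal/mol in the median for that change, eight of ten between +1.0 kcal/mol and +2.9 kcal/mol: this step lies inside that span. A next step of this class computed alike: its barrier at B3LYP-D3(BJ)/def2-SVP plus the class's median, give or take 1.1 kcal/mol, is what to expect at ωB97M-V/def2-TZVP: it held in eight of ten or more of these steps. For this step the sum is 15.1 kcal/mol and the barrier at ωB97M-V/def2-TZVP 15.7 kcal/mol: 0.6 kcal/mol apart, within the allowance.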